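`CC(=O)[C:5]1=[CH:13][CH2:7][CH2:3][CH:6]=[C:11]1C.Cl[C:4]#[CH:2]`

The bonds to be made and broken, H7-C2, H3-C4, H7-C7 and C3-H3, are named from the carbon labels of this reaction, each hydrogen taking the number of the carbon it starts on: `CC(=O)[C:5]1=[CH:13][CH2:7][CH2:3][CH:6]=[C:11]1C.Cl[C:4]#[CH:2]>>CC(=O)[c:5]1[cH:13][cH:7][cH:3][cH:6][c:11]1C.Cl[CH:4]=[CH2:2]`. The step drawn here, read from left to right, is a transfer of two hydrogens from a cyclohexadiene to an alkyne, drawn as one step. On the left stands `CC(=O)[C:5]1=[CH:13][CH2:7][CH2:3][CH:6]=[C:11]1C`, a six-membered carbon ring with one double bond between C5 and C13 and another between C6 and C11. An acetyl group sits on C5 and a methyl group on C11, and a ring single bond joins these two carbons. C7 and C3 are neighbouring ring carbons, each bearing two hydrogens, and they link C13 to C6. The partner `[CH:2]#[C:4]Cl` is chloroacetylene: C2 and C4 share a triple bond, with chlorine on C4 and a hydrogen on C2. On the right stand `CC(=O)[c:5]1[cH:13][cH:7][cH:3][cH:6][c:11]1C`, a benzene ring with the acetyl and methyl groups on adjacent carbons, and `[CH2:2]=[CH:4]Cl`, chloroethene. H7 passes from C7 to C2, and H3 passes from C3 to C4. In the new benzene ring, C7-C3 gains double-bond character, and C7 and C3 each end with one hydrogen. The triple bond C2-C4 becomes a double bond, with chlorine and the former H3 on C4, and H7 and the original hydrogen on C2. All energies are electronic energies in the gas phase; the two levels differ in how the energy is computed, not in the structures: the geometries are those of B3LYP-D3(BJ)/def2-SVP; each reaction energy is taken between the separate, relaxed molecules of the two sides. From M06-2X/def2-TZVP to ωB97M-V/def2-TZVP this step's reaction energy goes from -55.6 kcal/mol to -56.4 kcal/mol; that is a shift of -0.8 kcal/mol. Among the 46 steps counted for this class, the shift has its median at -0.8 kcal/mol; -1.2 kcal/mol to -0.2 kcal/mol holds eight of ten; not among those counted, this step lies inside that span. For a further step in this class, take 0.8 kcal/mol off its reaction energy at M06-2X/def2-TZVP to estimate the one at ωB97M-V/def2-TZVP, usually to within 0.6 kcal/mol, that span's farthest reach from its median; what the margin covers is the shift's spread among the counted steps, not the error of either level; a margin of more than half the median (0.6 kcal/mol on 0.8 kcal/mol) leaves the sign of the shift settled in eight cases of ten and its size open between -1.2 kcal/mol and -0.2 kcal/mol: what carries over is which way, not how far. Worked on this step, -55.6 kcal/mol less 0.8 kcal/mol makes -56.4 kcal/mol: the value at ωB97M-V/def2-TZVP, to the tenth; without the median shift the two values lie 0.8 kcal/mol apart.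

How often such an estimate holds was counted on some computed cases of the class; for further cases it may hold less often.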